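The question is how high the barrier stands and what the transition state looks like for the step `C[S:2]Cc1ccccc1Cl.C[CH:4](C)[Cl:7]>>C[S@+:2](Cc1ccccc1Cl)[CH:4](C)C.[Cl-:7]`. The step drawn here, read from left to right, is a bimolecular alkylation of a sulfide by an alkyl halide to a sulfonium salt. Partner A is `C[S:2]Cc1ccccc1Cl`, which bears S2, and partner B is `C[CH:4](C)[Cl:7]`, which bears C4 and Cl7.

The forecaster could see the structures, the bonds that change, the level and the medium; it could see no number of the calculation. In partner A, S2 carries a methyl group and a methylene group, and that methylene group leads to a benzene ring with a chlorine atom on the neighbouring ring carbon. In partner B, C4 carries two methyl groups, one hydrogen and Cl7. The new bond S2-C4 forms at that carbon, and C4-Cl7 breaks in the same step. Both partners are neutral as drawn, and the products are a sulfonium cation and a chloride anion.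

The forecaster reasoned that sulfur would be a fairly good nucleophile toward this saturated carbon. The forecaster assumed that the ring and its chlorine would tune the sulfur only a little. It reasoned that the two methyl groups on C4 would hinder an approach from the back. The forecaster thought that chloride would be only an adequate leaving group, so that C4-Cl7 would have to stretch considerably. The forecaster argued that the step would also pay for separating a cation from an anion. The forecaster inferred a number for the barrier from these costs. The forecaster pictured a nearly symmetric transition state with both changing bonds long. It reasoned that sulfur would form long bonds, and that the carbon centre would resist close approach. The forecaster concluded that the transition state would be central since the bond changes should be about equally far along at the saddle and the solvent would favour the ionic products.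

The calculation takes up these points one at a time. What follows is free energy (harmonic, 1 M) at B3LYP-D3(BJ)/ma-def2-SVP (with p functions on hydrogen) in a conductor-like polarizable continuum model of acetonitrile wherever nothing else is named, with each barrier counted from the complex of the two partners; the geometries were optimised in that medium too. The frontier orbitals come first. Partner A has the HOMO of partner A at -6.3 eV at B3LYP-D3(BJ)/ma-def2-SVP (with p functions on hydrogen) and the LUMO of partner A at -1.0 eV at B3LYP-D3(BJ)/ma-def2-SVP (with p functions on hydrogen). Partner B has the HOMO of partner B at -8.3 eV at B3LYP-D3(BJ)/ma-def2-SVP (with p functions on hydrogen) and the LUMO of partner B at 0.1 eV at B3LYP-D3(BJ)/ma-def2-SVP (with p functions on hydrogen). The gap from the HOMO of partner A to the LUMO of partner B at B3LYP-D3(BJ)/ma-def2-SVP (with p functions on hydrogen), 6.4 eV, is smaller than the gap from the HOMO of partner B to the LUMO of partner A at B3LYP-D3(BJ)/ma-def2-SVP (with p functions on hydrogen), 7.3 eV.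

With the orbitals set out, the two changing bonds are next, taken in turn. Partner B enters the path with C4-Cl7 measuring 1.86 Å at the reactant end of the path. The optimised saddle point has C4-Cl7 measuring 2.56 Å at the transition state; the forecast of 2.45 Å for C4-Cl7 is 0.11 Å shorter than the calculated value and counts as a hit. For the bond to sulfur, the same structure has S2-C4 measuring 2.66 Å, and the forecast of 2.40 Å for S2-C4 is 0.26 Å shorter than the calculated value. The sulfonium ion at the other end has S2-C4 measuring 1.86 Å at the product end of the path.

The next question is how far each bond has come. Charges are IAO charges and bond orders are Wiberg bond orders in the IAO basis. The saddle point holds an S2-C4 bond order of 0.29 at the transition state beside a C4-Cl7 bond order of 0.33. S2-C4 has covered 31% of the way to its product bond order, and C4-Cl7 has covered 65% of the way to its product bond order. The two bond changes are thus less evenly advanced than the forecaster expected, with C4-Cl7 further along. The two forming and breaking bonds have made 48% of their change in bond order on average. The same structure has a synchronicity of 0.65 at the transition state. On where the saddle point sits along the path, the blind forecast that the transition state would be central holds: this is a central transition state. At the transition state, S2-C4 is less advanced than C4-Cl7, and along the path C4-Cl7 changes before S2-C4. The path has a single stage.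

Charges come next, atom by atom. The calculation places 0.04 e on S2 at the reactant end of the path and 0.21 e on S2 at the transition state. It places -0.02 e on C4 at the reactant end of the path and 0.12 e on C4 at the transition state. For the leaving atom it places -0.22 e on Cl7 at the reactant end of the path and -0.74 e on Cl7 at the transition state. Partner A has given up 0.23 e of charge at the transition state, and partner B has taken up 0.23 e of charge at the transition state.

What remains is the energy of the step. The overall balance comes to a -2.5 kcal/mol reaction energy in free energy (harmonic, 1 M) between the minima at the two ends of the path at B3LYP-D3(BJ)/ma-def2-SVP (with p functions on hydrogen) in a conductor-like polarizable continuum model of acetonitrile. For the barrier, three figures come first. One gives a 26.8 kcal/mol barrier in free energy (harmonic, 1 M) above the complex of the two partners at ωB97M-V/def2-TZVP//B3LYP-D3(BJ)/ma-def2-SVP (with p functions on hydrogen) in a conductor-like polarizable continuum model of acetonitrile. Another gives a 24.7 kcal/mol barrier in free energy (harmonic, 1 M) above the complex of the two partners at PBE0-D3(BJ)/def2-TZVP//B3LYP-D3(BJ)/ma-def2-SVP (with p functions on hydrogen) in a conductor-like polarizable continuum model of acetonitrile. The remaining one gives a 20.6 kcal/mol barrier in free energy (harmonic, 1 M) above the complex of the two partners at B3LYP-D3(BJ)/def2-TZVP//B3LYP-D3(BJ)/ma-def2-SVP (with p functions on hydrogen) in a conductor-like polarizable continuum model of acetonitrile. The evaluation that belongs to the optimised structures yields an 18.3 kcal/mol barrier in free energy (harmonic, 1 M) above the complex of the two partners at B3LYP-D3(BJ)/ma-def2-SVP (with p functions on hydrogen) in a conductor-like polarizable continuum model of acetonitrile. The blind forecast of 30.0 kcal/mol for the barrier in free energy (harmonic, 1 M) above the complex of the two partners at B3LYP-D3(BJ)/ma-def2-SVP (with p functions on hydrogen) in a conductor-like polarizable continuum model of acetonitrile lies 11.7 kcal/mol over the calculated value.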